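The forecaster had before it two drawn molecules, the list of bonds that change, and the name of the method. It had no geometry, no energy and no bond order of the calculation. What the drawings show is this: partner A is `CCOC(=O)[C:3]#[N+:2][O-:6]`, which bears N2, C3 and O6, and partner B is `[CH:1]1=[CH:9]C1`, which bears C1 and C9. In partner A an ester group stands on C3, and C3, N2 and O6 follow each other in a chain with a formal positive charge on N2 and a formal negative charge on O6. Partner B is a ring of three carbon atoms with the double bond between C9 and C1. In the product `CCOC(=O)[C:3]1=[N:2][O:6][C@H:1]2C[C@@H:9]12` two new bonds, C3-C9 and O6-C1, close a second ring onto the small one.

What did the forecaster make of the two new bonds? The forecaster reasoned that the ester group pulls electron density away from C3 and makes this the more electrophilic end of the chain. The bond from C3 should therefore be the shorter of the two at the saddle point, and the bond from O6 should be the longer one.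

How high a barrier did it foresee? The forecaster thought that the small ring is an exceptionally reactive partner, since its double bond would bend out of shape at little cost. It reasoned that an electron-poor chain would bring the frontier orbitals of the two molecules closer. The barrier should thus be low, and the forecaster assumed that the weakly bound complex of the two molecules would add only a small amount to it.

Where on the path did it put the saddle point? A low barrier with much energy set free should go with an early transition state and long forming bonds.

Now the geometry. The optimised saddle point has a single imaginary frequency of 393i cm-1, and the reacting atoms form a ring of five atoms there. On the carbon side it shows C3-C9 measuring 2.26 Å at the transition state, against C3-C9 measuring 1.48 Å at the product end of the path. On that distance, the blind forecast of 2.24 Å for C3-C9 at the transition state is 0.02 Å shorter than the calculated value and counts as a hit.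

The other contact is the one from oxygen. Here the calculation finds O6-C1 measuring 2.53 Å, and the path ends with O6-C1 measuring 1.42 Å at the product end of the path. The blind forecast of 2.45 Å for O6-C1 at the transition state is 0.08 Å shorter than the calculated value and counts as a hit.

What does the climb cost? A word on conventions comes before the energies: barriers are counted from the complex of the two partners; unless something else is named they are given in electronic energy, in the gas phase, at ωB97M-V/def2-TZVP//B3LYP-D3(BJ)/def2-SVP. The end of the path lies at a reaction energy of -74.3 kcal/mol in electronic energy between the minima at the two ends of the path at ωB97M-V/def2-TZVP//B3LYP-D3(BJ)/def2-SVP in the gas phase. The value to be judged is a barrier of 11.2 kcal/mol in electronic energy above the complex of the two partners at ωB97M-V/def2-TZVP//B3LYP-D3(BJ)/def2-SVP in the gas phase. For this quantity, the blind forecast of 7.5 kcal/mol for the barrier in electronic energy above the complex of the two partners at ωB97M-V/def2-TZVP//B3LYP-D3(BJ)/def2-SVP in the gas phase lies 3.7 kcal/mol under the calculated value.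

Which molecule pays for the climb? Counted from the free molecules, the 11.8 kcal/mol of electronic energy to distort partner A, the 2.9 kcal/mol of electronic energy to distort partner B and the electronic interaction energy of -11.0 kcal/mol between them add up to the barrier of 3.7 kcal/mol in electronic energy above the separated molecules at B3LYP-D3(BJ)/def2-SVP in the gas phase.

How far have the bonds come at the top? As to terms, by bond order is meant the Wiberg bond order in the IAO basis, by charge the IAO charge, at B3LYP-D3(BJ)/def2-SVP. For the carbon-carbon contact, C3-C9 has made 22% of its change in bond order at the transition state. For the contact from oxygen, O6-C1 has made 15% of its change in bond order. Among the bonds that were already there, the saddle point keeps a C9-C1 bond order of 1.72 and a C3-N2 bond order of 2.08. Concerning the course of the path, along the path the bonds change in one stage. Regarding the place of the saddle point along it, the blind forecast that the transition state would be early holds: the saddle point is early.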